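`CC[C:4](CC)=[O+:2][O-:7].FC(F)C[OH:6]`

Question: which bonds change in this step, how far has each come at the saddle point, and how high is the barrier?

Two ethyl groups sit on C4 in `CC[C:4](CC)=[O+:2][O-:7].FC(F)C[OH:6]>>CC[C:4](CC)([O:2][OH:7])[O:6]CC(F)F`, and C4 is drawn double-bonded to O2, which carries a formal positive charge and is joined to O7, which carries a formal negative charge. On the other side, O6 bears H6 and a methylene group, and that methylene group is attached to a carbon with two fluorine atoms.

The step drawn here, read from left to right, is an addition of the O-H bond of a single water or alcohol molecule across a carbonyl oxide, computed in the gas phase.

Of the two molecules, partner A is `CC[C:4](CC)=[O+:2][O-:7]`, which bears O2, C4 and O7, and partner B is `[OH:6]CC(F)F`, which bears H6 and O6. Comparing the two sides of the drawing, two bonds form, C4-O6 and O7-H6, O6-H6 breaks, and C4-O2 drops to a single bond. In the product, C4 bears O2 and O6 along with the two ethyl groups, and the former H6 sits on O7.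

Several things stay open. Do these changes run through one stage or through an intermediate? How long are the bonds at the saddle point? Which partner gives electrons, and what does bending each partner cost?

The path runs in one stage, and its saddle point has a single imaginary frequency of 864i cm-1. The optimised structure there has 2.08 Å for C4-O6 and 1.28 Å for O7-H6 and 1.17 Å for O6-H6 at the transition state. For comparison, the ends of the path have O6-H6 measuring 1.00 Å at the reactant end of the path, C4-O6 measuring 1.43 Å at the product end of the path and O7-H6 measuring 0.98 Å.

Where does H6 stand between its two oxygens? O6-H6 at the transition state, 1.17 Å, is shorter than O7-H6, 1.28 Å, and along the path O7-H6 and O6-H6 change together. What moves in the imaginary mode? Of the stretching of the three forming and breaking bonds in the imaginary mode, O7-H6 makes up 54%, and of the stretching of the three forming and breaking bonds in the imaginary mode, O6-H6 makes up 44%.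

How far has each bond come? The measure is the bond order, and the bond orders are of Wiberg's kind, in the IAO basis and the charges are IAO charges, at B3LYP-D3(BJ)/def2-SVP. The structure at the saddle point has a C4-O6 bond order of 0.29 at the transition state, an O7-H6 bond order of 0.40 and an O6-H6 bond order of 0.49. Where between reactants and product does the saddle point lie? On average the three forming and breaking bonds stand at 34% of their change in bond order, and the saddle point is early.

Which partner gives electrons? Partner A has given up 0.05 e of charge at the transition state, and partner B has taken up 0.05 e of charge at the transition state.

For the energies, the level is ωB97M-V/def2-TZVP//B3LYP-D3(BJ)/def2-SVP in the gas phase, the energies are given in electronic energy and a barrier is counted from the separated molecules, unless something else is named. What does it cost to bend each partner into shape? The electronic distortion energy of partner B at B3LYP-D3(BJ)/def2-SVP in the gas phase, 20.6 kcal/mol, is larger than that of partner A, 18.4 kcal/mol. Against this cost stands an electronic interaction energy of -46.5 kcal/mol between the two distorted partners at the transition state at B3LYP-D3(BJ)/def2-SVP in the gas phase.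

How high is the barrier? The calculation gives a barrier of -2.0 kcal/mol above the separated molecules, in electronic energy at ωB97M-V/def2-TZVP//B3LYP-D3(BJ)/def2-SVP in the gas phase, beside a barrier of 11.7 kcal/mol above the complex of the two partners, in electronic energy at ωB97M-V/def2-TZVP//B3LYP-D3(BJ)/def2-SVP in the gas phase.

The separated molecules first bind to a complex that lies 13.7 kcal/mol below them; the saddle point lies above that complex and below the separated molecules: hence the minus sign.

Where does the step end? It ends with a -38.9 kcal/mol reaction energy between the separate, relaxed molecules of the two sides, in electronic energy at ωB97M-V/def2-TZVP//B3LYP-D3(BJ)/def2-SVP in the gas phase.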